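Right, the reaction as drawn comes first. I start at the reactant end of the path: `c1cc(-c2ccoc2)c[c:4]([N+:8]#[C-:9])c1>>c1cc(-c2ccoc2)c[c:4]([C:9]#[N:8])c1`.

The step drawn here, read from left to right, is a rearrangement of an isocyanide to a nitrile.

Now I read the left side. The six-membered ring carries a five-membered ring that holds one oxygen. That five-membered ring looks the same on both sides of the arrow. A ring carbon, C4, is bonded to N8. One ring carbon lies between C4 and the carbon that bears the other ring. N8 is triply bonded to C9, and C9 has nothing else attached. N8 is drawn with a plus sign, C9 with a minus sign. The row on the left runs C4, N8, C9.

Now the right side. C4 is bonded to C9. A triple bond joins C9 and N8 here too, and N8 has nothing else attached. Neither sign is left. The row on the right runs C4, C9, N8. Both sides hold the same atoms, so nothing enters and nothing leaves. I commit to the bookkeeping: C4-N8 breaks and C4-C9 forms. One bond goes, one bond comes, and C4 is the carbon at both.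

That gives me my questions. Where along the stretch in which the bonds change does the transition state lie? How high does it stand? Do C4-C9 and C4-N8 change together or one after the other? How many stages does the path have? I leave all of these open and walk the path.

I need my terms fixed for that. What follows is electronic energy at B3LYP-D3(BJ)/def2-SVP in the gas phase wherever nothing else is named, with each barrier counted from the minimum at the reactant end of the path. Charges are IAO charges and bond orders are Wiberg bond orders in the IAO basis.

I watch the two distances from C4, the one to N8 and the one to C9. 49% into the stretch of the path in which the bonds change, the electronic energy at B3LYP-D3(BJ)/def2-SVP in the gas phase stands at 39.9 kcal/mol above the minimum at the reactant end of the path; C4-C9 is 1.75 Å long (bond order 0.48), C4-N8 is 1.63 Å long (0.65).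

I keep that in mind and take up my questions in turn. Where does the transition state lie? The transition state lies at 63% of the stretch of the path in which the bonds change. How do I class that position? Judged by how far the bond changes have come, the transition state is late.

Next, the height. The calculation puts the climb at a 42.2 kcal/mol barrier in electronic energy above the minimum at the reactant end of the path at B3LYP-D3(BJ)/def2-SVP in the gas phase. Beside it stands a 37.2 kcal/mol barrier in electronic energy above the minimum at the reactant end of the path at ωB97M-V/def2-TZVP//B3LYP-D3(BJ)/def2-SVP in the gas phase.

Now the two bonds again. Do they change together or one after the other? C4-C9 reaches half of its change at 54% of the stretch of the path in which the bonds change. C4-N8 reaches half of its change at 57% of that stretch.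

And the stages? The path has a single stage.

I go on past the transition state and look at the same two distances from C4 once more. 76% into the stretch of the path in which the bonds change, the electronic energy at B3LYP-D3(BJ)/def2-SVP in the gas phase stands at 39.2 kcal/mol above the minimum at the reactant end of the path; C4-C9 is 1.57 Å long (bond order 0.83), C4-N8 is 1.96 Å long (0.25).

At 76% of that stretch the path is not yet at its end: the energy there lies 58.4 kcal/mol above the minimum at the product end of the path. The step as a whole has a reaction energy in electronic energy between the minima at the two ends of the path at B3LYP-D3(BJ)/def2-SVP in the gas phase that comes to -19.2 kcal/mol.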